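`C/[CH:5]=[N+:8](/C)[O-:2].[CH:4]#[CH:6]>>C[C@@H:5]1[N:8](C)[O:2][CH:6]=[CH:4]1`

`CC(=O)/[CH:5]=[N+:8](/C)[O-:2].[CH:4]#[CH:6]>>CC(=O)[C@@H:5]1[N:8](C)[O:2][CH:6]=[CH:4]1`

One class holds both reactions shown: taken from left to right as drawn, either one is a 1,3-dipolar cycloaddition of a nitrone to an alkyne.

The left-hand side is the same in both reactions in all but one group: the alkyne, with C4 triple-bonded to C6, stands beside a nitrone, in which C5 is double-bonded to the positively charged N8 and N8 holds the negatively charged O2. In the methyl member the nitrone carries a methyl group on C5, and in the acetyl member an acetyl group stands there. The right-hand side is a single molecule with a five-membered ring of C5, N8, O2, C6 and C4. It has two bonds that the left-hand side lacks: C5-C4 and O2-C6. None is gone between the two sides: C5-N8 drops to a single bond, C4-C6 drops to a double bond, and the charges on N8 and O2 have disappeared. The changed group sits directly on C5, an atom whose bonds change, on both sides.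

The structures of reactants and products were optimised once, at B3LYP-D3(BJ)/def2-SVP, and both levels use them; only the level changes; the reaction energies stay electronic and in the gas phase; one definition serves both members: right-hand side less left-hand side, taken between the separate, relaxed molecules of the two sides; lower means more negative or less positive, and a lower member is named only where the two differ by more than 1.0 kcal/mol.

Taken at B3LYP-D3(BJ)/def2-SVP, the reaction energy is -49.4 kcal/mol in the methyl member's case and -48.0 kcal/mol in the acetyl member's; the difference comes to 1.4 kcal/mol, and the lower value belongs to the methyl member.

For the reaction energy at B3LYP-D3(BJ)/def2-TZVP the calculation returns -42.3 kcal/mol for the methyl member and -42.0 kcal/mol for the acetyl member; with a difference of 0.3 kcal/mol no lower member is named.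

The acetyl member's reaction energy less the methyl member's equals the energy of an exchange on paper, in which the acetyl member's reaction runs forwards and the methyl member's backwards.

On going from B3LYP-D3(BJ)/def2-SVP to B3LYP-D3(BJ)/def2-TZVP the reaction energy of the methyl member shifts by +7.1 kcal/mol, the one of the acetyl member by +6.0 kcal/mol; the difference was +1.4 kcal/mol and becomes +0.3 kcal/mol: a change of 1.1 kcal/mol.

For 482 counted pairs from 461 reactions of the class, the median sizes are 7.5 kcal/mol for the shift of a reaction energy and 0.6 kcal/mol for the change of a difference; in eight pairs out of ten the change stays at 1.1 kcal/mol or less; ranking is possible at B3LYP-D3(BJ)/def2-SVP for 315 pairs: at B3LYP-D3(BJ)/def2-TZVP the ranking comes out the same in 285, opposite in none, too close to call in 30; this pair is one of the pairs counted for the class.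

If a further pair from the class is to be judged, estimate the difference at B3LYP-D3(BJ)/def2-TZVP by the one at B3LYP-D3(BJ)/def2-SVP; eight times out of ten the two lie within 1.1 kcal/mol; the lower member stays the lower in 285 of 315 pairs that can be ranked; one reaction energy alone shifts by 7.5 kcal/mol in the median, at least double the 0.6 kcal/mol of a difference; the counts compare one setting with the other and give no verdict on either level.

This pair: a change of 1.1 kcal/mol in the difference, within the 1.1 kcal/mol that covers eight pairs in ten; and a ranking is possible at B3LYP-D3(BJ)/def2-SVP (the methyl member lower) but not at B3LYP-D3(BJ)/def2-TZVP.

How often such an estimate holds was counted on some computed cases of the class; for further cases it may hold less often.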